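`c12[c:6]([c:2]([n:5]o1)-[c:8]1[c:4](ccc[cH:3]1)[F:1])/C(=[N:7]/OC(c1cc(NC(=O)c3cc(ccc3)F)ccc1)=O)CCC2`

Start with the rings. A fluorinated benzene ring is joined through an amide to a second benzene ring, and that ring is joined through an ester to the oxygen of an oxime. The oxime carbon belongs to a six-membered ring fused to an isoxazole, and the isoxazole carries a fluorinated aryl ring at C2. Here is the whole molecule: `c12[c:6]([c:2]([n:5]o1)-[c:8]1[c:4](ccc[cH:3]1)[F:1])/C(=[N:7]/OC(c1cc(NC(=O)c3cc(ccc3)F)ccc1)=O)CCC2` Which bond turns? The aryl ring swings about C8-C2. No bond forms or breaks: this is a biaryl-type turn through the plane. Around C8-C2, C4 bears a fluorine, C3 bears a hydrogen, C6 belongs to a fused ring and N5 is bare. Going through the plane brings C4 past N5 and C3 past C6. Only this passage was computed, not the one that brings C4 past C6. Where do the numbers come from? OrbMol v2 (a neural network potential) produced the energies and geometries.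

The forecaster studied the drawing alone. It saw the oxime oxygen lying on the side of the ring methylene, which left N7 facing the aryl ring with its lone pair, a slim neighbour but still a near one. In the flat form, it reasoned, H3 would be pushed into N7 and C6, a steric contact only slightly softened by a weak attraction to the nitrogen lone pair, while F1 would meet the lone pair of N5 in electrostatic repulsion. It then counted the relief: the five-membered ring splayed its substituents outward, the oxime group could bend away in the plane, and conjugation between the rings recovered part of the cost. The forecaster therefore judged the flat passage moderately costly, dearer than in a simple fluorinated biaryl yet far from a locked system. It took the minimum to be clearly twisted, a compromise between conjugation and the contact of the aryl ring with N7.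

Now turn to the calculation. The scale is gas-phase electronic energy, from the starting minimum, if nothing else is said. The passage takes a climb of 3.7 kcal/mol in electronic energy to the saddle point. The barrier is that of a single initial conformer. Add the thermal terms and you get a barrier of 4.9 kcal/mol in free energy at 298 K, Grimme's treatment of low modes. Did the forecast hit the mark? On the barrier in electronic energy the forecaster gave 5.5 kcal/mol, which is 1.8 kcal/mol too high. How do the two ends compare? The end minus the start comes to 0.2 kcal/mol in electronic energy, and the two count as level. In free energy at 298 K the end lies at 0.1 kcal/mol against the start. The potential was trained to match ωB97M-V with def2-TZVPD. What does the geometry do along the way? The angle between the two ring planes moves from about 50° through 3° at the top to about 50°. The forecast of 50° for the twist at the start met the computed value. The dihedral angle C4-C8-C2-C6 measures 175° at the top. At the outset C8-C2 is 1.48 Å, at the top 1.49 Å, at the finish 1.48 Å. The angle C3-C8-C2 passes from 121° through 122° at the top to 121°. And the contacts at the top? Where C4 passes N5, F1···N5 closes to 2.56 Å at the top. Where C3 passes C6, H3···N7 closes to 2.02 Å at the top.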